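What sits on and next to the reacting atoms in `c1coc([C:2]2=[CH:6][CH2:1][S:3][CH:8]=[CH:4]2)n1>>c1coc(/[C:2](=[CH:4]/[CH:8]=[S:3])[CH:6]=[CH2:1])n1`? C1 is a methylene carbon in the six-membered ring, bonded to S3 and C6. S3 has no substituent and is bonded to the ring carbons C1 and C8. The ring's one substituent, an oxazole ring joined through the carbon between its oxygen and its nitrogen, stands on C2, the neighbour of C6. C4, C6 and C8 each bear one hydrogen.

As drawn, from left to right, this step is a six-electron ring opening of a 2H-thiopyran, in which the bond from sulfur to the saturated ring carbon breaks, to an open-chain thiocarbonyl compound with a cis middle double bond.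

Which bonds change between the labelled atoms? S3-C1 breaks. On the side of C1, C6-C2 drops to a single bond and C1-C6 rises to a double bond. On the side of C8, C4-C8 drops to a single bond, while C2-C4 and S3-C8 each rise to a double bond.

What do the freed ends of `[CH2:1]=[CH:6]/[C:2](=[CH:4]\[CH:8]=[S:3])c1ncco1` bear? C1 is now a methylene end with a double bond to C6. S3 is now a terminal sulfur, bonded to C8 alone.

Geometries from B3LYP-D3(BJ)/def2-SVP; on them electronic energies in the gas phase, barriers from the reactant at its lowest located minimum. From M06-2X/def2-TZVP to ωB97M-V/def2-TZVP this step's barrier goes from 31.1 kcal/mol to 32.4 kcal/mol: by +1.3 kcal/mol. For that change the class's median is +1.2 kcal/mol over 290 steps computed alike; eight of ten lie between +0.8 kcal/mol and +1.4 kcal/mol; this step lies inside that span. For a next step of this class computed alike, add the class's median to its barrier at M06-2X/def2-TZVP and allow 0.4 kcal/mol either way for the barrier at ωB97M-V/def2-TZVP: in eight of ten cases or more a counted step stayed within the allowance. Taken as it is, this step's barrier at M06-2X/def2-TZVP misses the one at ωB97M-V/def2-TZVP by 1.3 kcal/mol; once the median is added the distance is 0.1 kcal/mol (the sum: 32.3 kcal/mol): within the allowance. This step is one of the 290 steps counted.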